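Exam question: for the step `C1C(=CC(=O)[C@@H](C(OC)=O)[C@@H]1C)Nc1cccc[c:3]1[O-:9].[CH3:7][Br:1]>>C1=C(Nc2cccc[c:3]2[O:9][CH3:7])C[C@@H](C)[C@H](C(=O)OC)C1=O.[Br-:1]`, which bonds change, how far have they changed at the transition state, and what is the barrier?

The reacting oxygen O9 carries the formal negative charge of the substrate and sits on C3, a carbon of the benzene ring. The ring carbon next to C3 bears a nitrogen with one hydrogen. That nitrogen joins the benzene ring to a six-membered carbon ring, which carries a ketone, an alkene, an ester group and a methyl group. In the other partner, C7 is a methyl carbon bearing three hydrogens and Br1, so no carbon group sits on it.

What happens here is a halide displacement at carbon by an aryloxide.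

One bond forms, O9-C7, and one breaks, C7-Br1. In the product O9 is bonded to both C3 and C7, and the formal negative charge stands on the bromide. This leaves several questions. How far apart are O9 and C7 at the saddle point, how long is C7-Br1 there, and what angle do O9, C7 and Br1 make?

For comparison, the computation yields C7-Br1 of length 1.96 Å at the reactant end of the path and O9-C7 measuring 1.43 Å at the product end. The optimised transition state shows lengths of 2.01 Å for O9-C7 and 2.37 Å for C7-Br1 at the saddle and an angle O9-C7-Br1 of 177° at the transition state.

What do these distances mean in terms of bonding? On this question, the charges and the Wiberg bond orders stem from GFN2-xTB. The saddle point holds an O9-C7 bond order of 0.34 in the transition state and a C7-Br1 bond order of 0.57. The C3-O9 bond is drawn single on both sides of the reaction, so what does it carry in this structure? The calculation assigns it a C3-O9 bond order of 1.29.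

Which partner supplies the electrons for O9-C7? The substrate has given up charge at the saddle point, and the bromomethane has taken up charge at the saddle point.

How high, then, is the barrier?

The origin of coordinates and energies is a neural network potential, OrbMol v2.

Now the energy: barriers count from the complex of the two partners, as gas-phase electronic energy, unless noted. In the calculation, the step has a barrier that comes to 13.3 kcal/mol. The path began from a single initial conformer. The potential was trained to match ωB97M-V/def2-TZVPD.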